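In the azine `[cH:10]1[cH:4][cH:5][n:2][n:11][cH:6]1`, a six-membered ring with two adjacent nitrogens, each of the reacting carbons C5 and C6 carries one hydrogen and stands next to a ring nitrogen, N2 and N11 respectively. In the alkene `[CH2:1]=[CH:3]C(F)(F)F`, a trifluoromethyl group and one hydrogen sit on C3, and C1 is an unsubstituted methylene end. The step is drawn as `[cH:10]1[cH:4][cH:5][n:2][n:11][cH:6]1.FC(F)(F)[CH:3]=[CH2:1]>>FC(F)(F)[C@@H:3]1[C@H:6]2[CH:10]=[CH:4][C@H:5]([N:2]=[N:11]2)[CH2:1]1`. As drawn, from left to right, this step is a Diels-Alder reaction of an azine with an alkene or allene.

On the product side, two new carbon-carbon bonds stand between the two former molecules: C5-C1 forms at the methylene end, and C6-C3 forms at the carbon that carries the trifluoromethyl group. C1-C3 drops to a single bond. In the former azine ring, C5-N2, N11-C6, C4-C5 and C10-C6 each drop to a single bond, while N2-N11 rises to a double bond and C10-C4 rises to a double bond. The product `FC(F)(F)[C@H:3]1[CH2:1][C@@H:5]2[CH:4]=[CH:10][C@H:6]1[N:11]=[N:2]2` is a single bicyclic molecule in which C5 and C6 are the bridgeheads, joined by three bridges of two atoms each: C1 and C3, N2 and N11, C4 and C10. Its drawing assigns a configuration at C3, C5 and C6.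

For both reaction energies the reactant side's energy is taken off the product side's: a difference between the separate, relaxed molecules of the two sides; a single level serves throughout, B3LYP-D3(BJ)/def2-SVP in the gas phase, for geometries and harmonic frequencies too; the class is one in which two molecules become one. This step's reaction energy: -10.8 kcal/mol in electronic energy, -6.9 kcal/mol with zero-point energy; the correction is +3.9 kcal/mol. Zero-point energy is what vibrations hold even at absolute zero; one molecule made from two has more vibrations than the two had together. Over all 22,029 computed steps in which two molecules become one, whatever their class, none larger than 28 non-hydrogen atoms, the middle one of the corrections is +4.5 kcal/mol; four in five stay between +3.4 kcal/mol and +5.6 kcal/mol; without a class to go by, the estimate is the electronic reaction energy plus 4.5 kcal/mol, give or take 1.1 kcal/mol. That margin comes from the classes counted, most of them cycloadditions, and holds less often outside them. In this class by itself 586 steps are counted: a median correction of +4.1 kcal/mol, with four in five from +3.6 kcal/mol to +4.6 kcal/mol; this step's own correction lies inside that range. For a further step of the class: add 4.1 kcal/mol to its electronic reaction energy to obtain the one with zero-point energy; margin 0.5 kcal/mol (how far that range reaches from its median); both margins are on the correction between the two kinds of energy, neither on the level's own error. Here the rule by the count of molecules yields -6.3 kcal/mol and the calculation -6.9 kcal/mol: a gap of 0.6 kcal/mol, inside that rule's margin of 1.1 kcal/mol. By the class's median, -10.8 kcal/mol plus 4.1 kcal/mol, the estimate for this step is -6.7 kcal/mol: a gap of 0.2 kcal/mol to the computed -6.9 kcal/mol, inside the class's margin of 0.5 kcal/mol; here the class's rule comes nearer.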